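`[CoH:5]<-1(<-[C-]#[O+])(<-[C-]#[O+])(<-[P:3](c2ccccc2)(C)C)<-[CH:4](CC(C)(/C=C2\[C@@H](CCC2=O)C(C)=C)C)=[CH2:2]1`

The organic partner is a cyclopentanone with an isopropenyl group on one ring carbon and an alkylidene side chain on the neighbouring ring carbon, and that side chain ends in a terminal alkene, C4-C2, held side-on by Co5. The step is `[CoH:5]<-1(<-[C-]#[O+])(<-[C-]#[O+])(<-[P:3](c2ccccc2)(C)C)<-[CH:4](CC(C)(/C=C2\[C@@H](CCC2=O)C(C)=C)C)=[CH2:2]1>>[Co:5]([CH2:2][CH2:4]CC(C)(C)/C=C1\[C@H](C(=C)C)CCC1=O)(<-[C-]#[O+])(<-[P:3](C)(C)c1ccccc1)<-[C-]#[O+]`. In the starting complex Co5 holds dimethylphenylphosphine and two carbon monoxide ligands. H5 is bonded to Co5 as a hydride, and P3 carries a phenyl group and methyl groups. In kind, the step is an insertion of an alkene into a cobalt-hydrogen bond that gives the linear alkyl. C4-H5 forms, and Co5-H5 and Co5-C4 pass into an agostic contact. In the drawing of the end, C2 is the only carbon of the organic partner bonded to Co5, and C4 has become a methylene group of the chain. The ketone, the exocyclic alkene and the isopropenyl group keep their bonds throughout. The origin of both energies and geometries is a neural network potential named OrbMol v2; OrbMol v2 approximates ωB97M-V/def2-TZVPD, and a small network taught at this level on similar steps corrected geometries and energies alike.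

The drawing leaves several questions open. How does the alkene lie against the hydride at the outset? The alkene starts turned across the bond from Co5 to H5 and must line up on the way. Where does the phosphine stand relative to the hydrogen? At the start P3 stands opposite H5 on Co5, and at the end it stands beside H5. Does the metal keep any hold on the migrating hydrogen? At the end H5 and C4 are held by Co5 in an agostic contact that is not drawn. Which spin state applies? All three points were calculated as singlets. How many ligand arrangements entered the calculation? One arrangement of the ligands was computed. Did any other part of the organic partner get a trial? No other reactive group of the molecule was examined.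

The distances now tell the shape, beginning with the hydrogen as it travels from metal to carbon. At the transition state Co5-H5 reads 1.49 Å; it is 1.46 Å at the start and 1.73 Å at the end. At the transition state C4-H5 is 1.63 Å, at the end 1.18 Å. The metal and the alkene carbons come next. Co5-C4 goes from 2.09 Å through 2.13 Å in the transition structure to 2.22 Å. Co5-C2 is 2.06 Å at the saddle and 1.96 Å at the end. At the start C4-C2 is 1.39 Å, at the transition state 1.40 Å, at the end 1.50 Å. The angles complete the picture of the saddle point: the angle C2-Co5-H5 measures 87° at the saddle point, and at the transition state the angle Co5-H5-C4 comes to 86°. The phosphine also moves with the step. Co5-P3 is 2.24 Å at the start, 2.16 Å in the transition structure and 2.20 Å at the end.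

The energies remain. Barriers count from the first minimum, as gas-phase electronic energy. The step has an activation barrier of 7.6 kcal/mol. The barrier is that of a single initial conformer. The step ends 1.3 kcal/mol above its start. Zero-point energy is not part of the electronic energies, and a hydrogen moves in this step. The calculation did not choose which carbon ends on cobalt; the drawing set it.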